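`C/[CH:8]=[N+:1](/C)[O-:5].C1[CH:7]=[CH:2]1>>C[C@@H:8]1[N:1](C)[O:5][C@H:2]2C[C@@H:7]12`

`COc1ccc(/[CH:8]=[N+:1](/C)[O-:5])cc1.C1[CH:7]=[CH:2]1>>COc1ccc([C@@H:8]2[N:1](C)[O:5][C@H:2]3C[C@@H:7]23)cc1`

As drawn, from left to right, either reaction is a 1,3-dipolar cycloaddition of a nitrone to an alkene.

The single change between the two structures is the group on C8 of the nitrone: a methyl group in the methyl member, a 4-methoxyphenyl group in the 4-methoxyphenyl member. In each member the nitrone has C8 doubly bonded to N1, and N1 bears a methyl group and O5, with a formal positive charge on N1 and a formal negative charge on O5. The partner in each member is the same molecule, cyclopropene, a three-membered ring of one methylene group and the two alkene carbons C7 and C2. In both members two bonds form, C8-C7 and O5-C2. No bond is drawn as breaking. C8-N1 drops to a single bond, and C7-C2 drops to a single bond. The changed group stands directly on C8, an atom that gains a bond. In the 4-methoxyphenyl member a ring carbon is the atom attached to C8, and the methoxy group stands on the ring carbon para to it, further off from the reacting atoms. Each product is a bicycle with no formal charges: a five-membered ring of C8, N1, O5, C2 and C7 shares the C7-C2 bond with the three-membered ring. N1 keeps its methyl group, and C8 keeps the group that tells the members apart.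

Gaps of 1.0 kcal/mol or less are left uncalled; the energies in both media rest on the geometries optimised in the gas phase; a barrier means, for both members, the height above the separated molecules; the kind of energy and the level stay the same throughout: electronic energy, at B3LYP-D3(BJ)/def2-SVP.

In the gas phase the barrier is 4.3 kcal/mol for the methyl member and 5.7 kcal/mol for the 4-methoxyphenyl member, a gap of 1.4 kcal/mol with the methyl member as the lower.

In a conductor-like polarizable continuum model of acetonitrile one finds a barrier of 7.0 kcal/mol for the methyl member and of 8.4 kcal/mol for the 4-methoxyphenyl member, a gap of 1.4 kcal/mol with the methyl member as the lower.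

With the change of medium the methyl member's barrier moves by +2.7 kcal/mol and the 4-methoxyphenyl member's by +2.7 kcal/mol: taken as the 4-methoxyphenyl member's barrier less the methyl member's, the gap is +1.4 kcal/mol before the change and after, the same to the tenth.

With 161 pairs of 208 reactions of this class counted, 2.9 kcal/mol is the median size of a barrier's move and 0.4 kcal/mol that of a gap's; eight of ten gaps move by 1.0 kcal/mol or less; of the 97 pairs whose gap is called in the gas phase, the order in the conductor-like model of acetonitrile is the same in 78, the reverse in 2 and too close to call in 17; the count takes in this pair too.

As for a further pair of this class, take the gap in the gas phase as the estimate of the gap in the conductor-like model of acetonitrile, usually to within 1.0 kcal/mol; a single barrier is another matter: its median move, 2.9 kcal/mol, is at least twice the gap's, 0.4 kcal/mol; these numbers are on the change of medium alone, not on how true the continuum model is.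

Worked on this pair: a move of 0.0 kcal/mol, within the allowance of 1.0 kcal/mol; the order of the two holds, with the methyl member the lower in the gas phase as in the conductor-like model of acetonitrile.

How often such an estimate holds was counted on some computed cases of the class; for further cases it may hold less often.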